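Notes to self on one step, structures up front: `C[C:11]1=[CH:5][CH2:10][C:2](c2ccc(Br)cc2)=[CH:9][CH2:8]1>>C[c:11]1[cH:5][cH:10][c:2](-c2ccc(Br)cc2)[cH:9][cH:8]1.[H][H]`.

On seeing this the forecaster thought that H8 and H10 would leave together and join as they left. The step drawn here, read from left to right, is a loss of dihydrogen from a cyclohexa-1,4-diene to an arene.

Reading the drawing before anything else. The ring has six carbons, in the order C11, C5, C10, C2, C9, C8. C8 and C10 are the two saturated ring carbons: C8 carries H8 and is bonded to C9 and C11, and C10 carries H10 and is bonded to C5 and C2. The ring double bonds are drawn at C5-C11 and C9-C2. The methyl group stands on C11 and the bromophenyl group on C2, so both groups stand on alkene carbons. As drawn, C8-H8 and H10-C10 break and H10-H8 forms.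

Now the forecast, in its own order. The forecaster pictured six electrons moving in a cycle through the two carbon-hydrogen bonds and one of the two ring double bonds. That picture should give a bridged transition state with the two hydrogens already close to each other. The forecaster reasoned that groups on the alkene carbons would neither donate into nor pull from the breaking carbon-hydrogen bonds. The barrier should then lie just under that of the unsubstituted diene. The forecaster argued that the gain of the arene ring should keep the transition state from being very late. It reasoned that forming H10-H8 would still require the hydrogens to come close, and that the carbon-hydrogen bonds would have to stretch for that. The forecaster concluded that the transition state should stand in the middle of the path. H10-C10 and H10-H8 should both be caught in mid-change there.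

Now the calculation, geometry to begin with. The optimised reactant has H10-C10 measuring 1.11 Å at the reactant end of the path and C8-H8 measuring 1.11 Å. Moving along to the saddle point, the computed structure has H10-C10 measuring 1.50 Å at the transition state. The forecast of 1.45 Å for H10-C10 is 0.05 Å shorter than the calculated value and counts as a hit. At the other saturated carbon there is C8-H8 measuring 1.51 Å.

The new bond next. The finished dihydrogen has H10-H8 measuring 0.76 Å at the product end of the path. The saddle point has H10-H8 measuring 1.03 Å at the transition state. The forecast of 1.05 Å for H10-H8 is 0.02 Å longer than the calculated value and counts as a hit.

Bond orders come after the lengths: by bond order is meant the Wiberg bond order in the IAO basis, by charge the IAO charge, at B3LYP-D3(BJ)/def2-SVP. The bond order of H10-C10 at the transition state, 0.46, and that of C8-H8, 0.46, are about the same, and the new bond has an H10-H8 bond order of 0.43 at the transition state. Progress, bond by bond: H10-H8 has made 42% of its change in bond order, H10-C10 has made 50% of its change in bond order and C8-H8 has made 51% of its change in bond order. The three forming and breaking bonds have made 48% of their change in bond order on average, and the step has a synchronicity of 0.95 at the transition state. C8-H8 and H10-C10 are about equally far along at the transition state, and along the path C8-H8 and H10-C10 change together. The path runs in one stage.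

Where on the path does the transition state stand? The blind forecast that the transition state would be central holds: the saddle point is central.

Inside the ring, the bonds drawn double in the reactant carry a C5-C11 bond order of 1.67 at the transition state and a C9-C2 bond order of 1.62. Around C10 the ring has a C10-C5 bond order of 1.19 and a C10-C2 bond order of 1.16. Around C8 it has a C11-C8 bond order of 1.16 and a C8-C9 bond order of 1.21.

Charges, each atom beside its reactant value. For the first hydrogen the calculation has 0.13 e on H10 at the reactant end of the path against 0.03 e on H10 at the transition state. The second hydrogen has 0.13 e on H8 at the reactant end of the path against 0.03 e on H8 at the transition state. The carbon that holds H10 has -0.24 e on C10 at the reactant end of the path against -0.15 e on C10 at the transition state. The carbon that holds H8 has -0.24 e on C8 at the reactant end of the path against -0.16 e on C8 at the transition state.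

Energies close these notes. Unless something else is named, an energy here is an electronic energy at ωB97M-V/def2-TZVP on geometries from B3LYP-D3(BJ)/def2-SVP in the gas phase, and a barrier is counted from the minimum at the reactant end of the path. For the step as a whole the calculation has a 0.7 kcal/mol reaction energy in electronic energy between the minima at the two ends of the path at ωB97M-V/def2-TZVP//B3LYP-D3(BJ)/def2-SVP in the gas phase. A check on the medium: going from the gas phase to a conductor-like polarizable continuum model of acetonitrile at B3LYP-D3(BJ)/def2-SVP, in electronic energy, moves the barrier, counted from the minimum at the reactant end of the path, by 0.3 kcal/mol, which counts as about the same. The same check with the other solvent: going from the gas phase to a conductor-like polarizable continuum model of toluene at B3LYP-D3(BJ)/def2-SVP, in electronic energy, moves the barrier, counted from the minimum at the reactant end of the path, by 0.2 kcal/mol, which counts as about the same. And the climb itself: with the saddle point and the minima on both sides kept as optimised at B3LYP-D3(BJ)/def2-SVP, the barrier in electronic energy above the minimum at the reactant end of the path in the gas phase comes to 46.4 kcal/mol at B3LYP-D3(BJ)/def2-SVP, 52.2 kcal/mol at M06-2X/6-31G(d), 50.9 kcal/mol at M06-2X/def2-TZVP, 46.6 kcal/mol at PBE0-D3(BJ)/def2-SVP and 50.0 kcal/mol at ωB97M-V/def2-TZVP. The blind forecast of 44.0 kcal/mol for the barrier in electronic energy above the minimum at the reactant end of the path at ωB97M-V/def2-TZVP//B3LYP-D3(BJ)/def2-SVP in the gas phase lies 6.0 kcal/mol under the calculated value.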